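`CS[C:2](=[S:1])[O:6][CH2:3][CH2:9]c1ncco1>>CS[C:2]([SH:1])=[O:6].c1coc([CH:9]=[CH2:3])n1`

`CS[C:2](=[S:1])[O:6][CH2:3][CH2:9]N(C)C(C)=O>>CS[C:2]([SH:1])=[O:6].CC(=O)N(C)[CH:9]=[CH2:3]`

One class holds both reactions shown: taken from left to right as drawn, either one is a Chugaev elimination.

Both the oxazol-2-yl member and the acetyl(methyl)amino member carry the same working end on the left-hand side: C2 bears a sulfur with a methyl group on it, is double-bonded to S1 and single-bonded to O6, and O6 is tied to the two-carbon chain of C3 and C9, with H9 on C9. Each left-hand side is one molecule; each right-hand side is two. One of the two is the same in both reactions, `CS[C:2](=[O:6])[SH:1]`, in which C2 carries S1 with the former H9 on it and a double bond to O6. The other is an alkene made of C9 and C3. The right-hand side has one new bond, H9-S1. Gone are H9-C9 and C3-O6. C9-C3 rises to a double bond, O6-C2 rises to a double bond, and C2-S1 drops to a single bond. The one group changed from member to member stands on C9. In the oxazol-2-yl member it is a five-membered ring, attached through the ring carbon between its nitrogen and its oxygen. In the acetyl(methyl)amino member it is a nitrogen carrying a methyl and an acetyl group, attached to C9 through that nitrogen. On each side of either reaction the group sits directly on C9, an atom whose bonds change: on the left on a saturated chain carbon, on the right on an alkene carbon, with C3 as the methylene end.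

Reaction energies are ranked with their signs, the more negative being the lower, and not ranked at 1.0 kcal/mol or less apart; either member's reaction energy is a difference between the separate, relaxed molecules of the two sides: right-hand side less left-hand side; neither the kind of energy nor the medium changes: each number is an electronic reaction energy in the gas phase; the four numbers rest on the structures optimised at B3LYP-D3(BJ)/def2-SVP.

At B3LYP-D3(BJ)/def2-SVP the oxazol-2-yl member shows a reaction energy of 12.8 kcal/mol, the acetyl(methyl)amino member one of 10.3 kcal/mol; the two differ by 2.5 kcal/mol, with the acetyl(methyl)amino member the lower.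

At B3LYP-D3(BJ)/def2-TZVP, 6.6 kcal/mol is computed as the reaction energy of the oxazol-2-yl member, 4.4 kcal/mol as that of the acetyl(methyl)amino member: the acetyl(methyl)amino member is lower in reaction energy by 2.2 kcal/mol.

Run the acetyl(methyl)amino member's reaction forwards and the oxazol-2-yl member's backwards, on paper: the energy of that exchange is the acetyl(methyl)amino member's reaction energy less the oxazol-2-yl member's.

The step from B3LYP-D3(BJ)/def2-SVP to B3LYP-D3(BJ)/def2-TZVP changes the reaction energy of the oxazol-2-yl member by -6.2 kcal/mol and that of the acetyl(methyl)amino member by -5.9 kcal/mol; the difference reads -2.5 kcal/mol at B3LYP-D3(BJ)/def2-SVP and -2.2 kcal/mol at B3LYP-D3(BJ)/def2-TZVP and so changes by 0.3 kcal/mol.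

For this class the count runs over 124 pairs, which draw on 141 reactions: signs aside, the median is 5.9 kcal/mol for a reaction energy's shift and 0.5 kcal/mol for a difference's change, and 1.1 kcal/mol bounds the change in eight pairs out of ten; 96 pairs can be ranked at B3LYP-D3(BJ)/def2-SVP, and at B3LYP-D3(BJ)/def2-TZVP the ranking is unchanged in 89, reversed in none and lost, as too close, in 7; this pair is one of the pairs counted for the class.

Given a further pair from this class, the difference at B3LYP-D3(BJ)/def2-TZVP can be put equal to the one at B3LYP-D3(BJ)/def2-SVP, a rule that is off by 1.1 kcal/mol or less eight times out of ten; the lower member stays the lower in 89 of 96 pairs that can be ranked; one reaction energy alone shifts by 5.9 kcal/mol in the median, at least double the 0.5 kcal/mol of a difference; agreement between the two settings is counted; the accuracy of either level is a separate matter.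

This pair: a change of 0.3 kcal/mol in the difference, within the 1.1 kcal/mol that covers eight pairs in ten; at B3LYP-D3(BJ)/def2-SVP as at B3LYP-D3(BJ)/def2-TZVP, the lower reaction energy belongs to the acetyl(methyl)amino member.

How often such an estimate holds was counted on some computed cases of the class; for further cases it may hold less often.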